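Only one bond has to be made in `C[C:7]#[N+:6][C-:5](F)[CH:1]=[CH2:2]>>C[C:7]1=[N:6][C:5](F)=[CH:1][CH2:2]1`, C7-C2, and no bond has to be broken. C7 carries a methyl group, N6 the formal positive charge, and C5 the fluorine and the formal negative charge, while C1 and C2 make up the vinyl group on C5. Joining C2 to C7 closes a ring of five atoms: C7, N6, C5, C1 and C2. In the same step C5-C1 rises to a double bond and C1-C2 drops to a single bond. The product carries no formal charge, and its nitrogen has a double bond where the reactant has a triple bond. The step drawn here, read from left to right, is a 1,5-electrocyclisation of a C-vinyl nitrile ylide.

The saddle point of this step and the minima on both sides were optimised at B3LYP-D3(BJ)/def2-SVP in the gas phase, and each further level named below is a single point on those structures. What barrier does the level of the optimisation give for making C7-C2? What do the other levels give, and how far does each stand from that value? What reaction energy belongs to each level?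

What follows is electronic energy at B3LYP-D3(BJ)/def2-SVP in the gas phase wherever nothing else is named, with each barrier counted from the reactant at its lowest located minimum. For the making of C7-C2, the calculation finds an 11.6 kcal/mol barrier in electronic energy above the reactant at its lowest located minimum at B3LYP-D3(BJ)/def2-SVP in the gas phase. The single points begin with a 12.2 kcal/mol barrier in electronic energy above the reactant at its lowest located minimum at B3LYP/6-31G(d)//B3LYP-D3(BJ)/def2-SVP in the gas phase. Next comes a 10.6 kcal/mol barrier in electronic energy above the reactant at its lowest located minimum at B3LYP-D3(BJ)/6-31G(d)//B3LYP-D3(BJ)/def2-SVP in the gas phase. The saddle point then carries an 11.0 kcal/mol barrier in electronic energy above the reactant at its lowest located minimum at M06-2X/6-311+G(d,p)//B3LYP-D3(BJ)/def2-SVP in the gas phase. The remaining single point brings a 10.3 kcal/mol barrier in electronic energy above the reactant at its lowest located minimum at ωB97X-D/def2-TZVP//B3LYP-D3(BJ)/def2-SVP in the gas phase.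

At the other end of the path stands the ring product, and the level of the optimisation assigns it a reaction energy in electronic energy between the separate, relaxed molecules of the two sides at B3LYP-D3(BJ)/def2-SVP in the gas phase that comes to -45.0 kcal/mol. The single points on the two minima begin with a reaction energy in electronic energy between the separate, relaxed molecules of the two sides at B3LYP/6-31G(d)//B3LYP-D3(BJ)/def2-SVP in the gas phase that comes to -45.6 kcal/mol. After it stands a reaction energy in electronic energy between the separate, relaxed molecules of the two sides at B3LYP-D3(BJ)/6-31G(d)//B3LYP-D3(BJ)/def2-SVP in the gas phase that comes to -47.1 kcal/mol. Then comes a reaction energy in electronic energy between the separate, relaxed molecules of the two sides at M06-2X/6-311+G(d,p)//B3LYP-D3(BJ)/def2-SVP in the gas phase that comes to -51.5 kcal/mol. The series ends with a reaction energy in electronic energy between the separate, relaxed molecules of the two sides at ωB97X-D/def2-TZVP//B3LYP-D3(BJ)/def2-SVP in the gas phase that comes to -52.3 kcal/mol.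

How far does each barrier stand from the value at the level of the optimisation? Taking the levels in the order used above, going from B3LYP-D3(BJ)/def2-SVP to B3LYP/6-31G(d)//B3LYP-D3(BJ)/def2-SVP, in electronic energy in the gas phase, moves the barrier, counted from the reactant at its lowest located minimum, by 0.6 kcal/mol, which counts as about the same. In the second case, going from B3LYP-D3(BJ)/def2-SVP to B3LYP-D3(BJ)/6-31G(d)//B3LYP-D3(BJ)/def2-SVP, in electronic energy in the gas phase, moves the barrier, counted from the reactant at its lowest located minimum, by 1.0 kcal/mol, which counts as about the same. In the third, going from B3LYP-D3(BJ)/def2-SVP to M06-2X/6-311+G(d,p)//B3LYP-D3(BJ)/def2-SVP, in electronic energy in the gas phase, moves the barrier, counted from the reactant at its lowest located minimum, by 0.6 kcal/mol, which counts as about the same. Finally, going from B3LYP-D3(BJ)/def2-SVP to ωB97X-D/def2-TZVP//B3LYP-D3(BJ)/def2-SVP, in electronic energy in the gas phase, lowers the barrier, counted from the reactant at its lowest located minimum, by 1.3 kcal/mol.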